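`CC(C)(C)[S@@:7](=[O:5])[S:6][CH2:2]c1ccc(F)cc1`

Start with the bonds that have to be made and broken, H2-O5, H2-C2 and S6-S7, and read them off the reaction as drawn: `CC(C)(C)[S@@:7](=[O:5])[S:6][CH2:2]c1ccc(F)cc1>>CC(C)(C)[S:7][OH:5].Fc1ccc([CH:2]=[S:6])cc1`. As drawn, from left to right, this step is a syn elimination of a thiosulfinate over five centres, giving a thiocarbonyl compound and a sulfenic acid. What do you have on the left? One molecule, `CC(C)(C)[S@@:7](=[O:5])[S:6][CH2:2]c1ccc(F)cc1`, in which the two sulfur atoms S6 and S7 are joined to each other. S7 carries O5 through a double bond, along with a carbon that bears three methyl groups, and you see it drawn with a defined configuration. S6 has C2 as its other neighbour. What sits at C2? Two hydrogens, H2 among them, and a benzene ring with a fluorine atom para to C2.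

And on the right? Two molecules. The sulfenic acid `CC(C)(C)[S:7][OH:5]` holds S7, O5 and H2, while the thiocarbonyl compound `Fc1ccc([CH:2]=[S:6])cc1` holds C2 and S6. Now take the changes one at a time. Where does H2 go? It passes from C2 to O5, which means that H2-C2 breaks and H2-O5 forms. S6-S7 breaks as well, and this separates the two fragments. C2-S6 rises to a double bond, and S7-O5 drops to a single bond. In the sulfenic acid, O5 stands between S7 and H2, and S7 is drawn with no configuration. C2 in the thiocarbonyl compound bears one hydrogen. At the saddle point, the reacting atoms H2, C2, S6, S7 and O5 form a ring of five atoms.

One level serves throughout, B3LYP-D3(BJ)/def2-SVP, and the energies are electronic; each barrier stands above the reactant at its lowest located minimum; no structure was relaxed in a solvent model: each such model acts on the gas-phase geometries as they are. This step's barrier is 14.9 kcal/mol in the gas phase and 15.4 kcal/mol in a conductor-like polarizable continuum model of toluene; that makes a shift of +0.5 kcal/mol. Among the steps counted for the class, 96 in all, the barrier shifts by a median of +0.5 kcal/mol, in eight of ten steps by +0.1 kcal/mol to +0.8 kcal/mol; this step, itself counted, lies within that span. As for a further step of this class, the class's rule gives that step's barrier in the conductor-like model of toluene as the one in the gas phase plus 0.5 kcal/mol, the margin being 0.4 kcal/mol, the span's greatest distance from the median; the margin speaks of the shift alone and leaves open whether the continuum model is right; at 0.4 kcal/mol the margin is over half of the median's 0.5 kcal/mol: the rule says which way the barrier shifts rather than how far. Put to this step, the rule gives 14.9 kcal/mol plus 0.5 kcal/mol, or 15.4 kcal/mol: to the tenth the barrier computed in the conductor-like model of toluene; had nothing been added, 0.5 kcal/mol would lie between the two. A basis as small as def2-SVP describes oxidised sulfur poorly. On the same geometries the more reliable ωB97M-V/def2-TZVP gives this step a gas-phase barrier of 25.1 kcal/mol.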